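`[N-:5]=[N+:7]=[O:6].COC(OC)[C:4](C)=[CH2:3]`

Student: If I change the group on C4 of this alkene, what happens to the barrier, and which other quantity changes from member to member along with it?

Tutor: Let us begin with what the drawing tells us, taking one member as our example: `[N-:5]=[N+:7]=[O:6].COC(OC)[C:4](C)=[CH2:3]>>COC(OC)[C@:4]1(C)[O:6][N:7]=[N:5][CH2:3]1`. The three-atom molecule `[N-:5]=[N+:7]=[O:6]` meets the alkene `COC(OC)[C:4](C)=[CH2:3]`. Look at the two carbons of the double bond. C3 is a methylene carbon in every member of the series. C4 is the second alkene carbon, and it carries a methyl group along with the group that varies, here dimethoxymethyl. The varied group is therefore bonded directly to a reacting atom, and it stands one bond away from the new O6-C4 link.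

All five members share the same bond changes. Two bonds form, O6-C4 and N5-C3, and the reacting atoms form a ring of five atoms at the transition state. As drawn, C4-C3 drops to a single bond, and O6-N7 drops to a single bond as well. The product of our example is `COC(OC)[C@@]1(C)CN=NO1`.

Now put the alkenes next to each other. Beside the dimethoxymethyl compound stand the tert-butoxy compound `[CH2:3]=[C:4](C)OC(C)(C)C`, the cyclopentyl compound `[CH2:3]=[C:4](C)C1CCCC1`, the tert-butoxycarbonyl compound `[CH2:3]=[C:4](C)C(=O)OC(C)(C)C` and the 1,3-dioxolan-2-yl compound `[CH2:3]=[C:4](C)C1OCCO1`. Sort them by the atom that joins the group to C4, and you get two sets. The tert-butoxy group is joined through oxygen, and the other four are joined through carbon. Among those four, the joining carbon bears two oxygens in the dimethoxymethyl and 1,3-dioxolan-2-yl groups, and it bears two ring carbons in the cyclopentyl group. In the tert-butoxycarbonyl group it is a carbonyl carbon.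

That leaves your question open in two parts. How high is the barrier for each group, and what else changes from one to the next? For the heights we need a convention: here the level is ωB97M-V/def2-TZVP//B3LYP-D3(BJ)/def2-SVP in the gas phase, energies are told in electronic energy and a barrier is measured from the separated molecules, save where something else is named.

Here are the five climbs from the calculation. In rising order of the barrier in electronic energy above the separated molecules at ωB97M-V/def2-TZVP//B3LYP-D3(BJ)/def2-SVP in the gas phase: the dimethoxymethyl member, 27.0 kcal/mol, and the cyclopentyl member, 27.1 kcal/mol, and the 1,3-dioxolan-2-yl member, 27.4 kcal/mol, and the tert-butoxy member, 27.5 kcal/mol, and the tert-butoxycarbonyl member, 27.7 kcal/mol, about the same. Across the series the barriers span a range of 0.7 kcal/mol between the lowest and the highest value of the barrier in electronic energy above the separated molecules at ωB97M-V/def2-TZVP//B3LYP-D3(BJ)/def2-SVP in the gas phase in the series. On the level used for the geometries, the calculation has a range of 1.3 kcal/mol between the lowest and the highest value of the barrier in electronic energy above the separated molecules at B3LYP-D3(BJ)/def2-SVP in the gas phase in the series.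

Let us take the other quantities one at a time, beginning with the energy of the whole step. How much energy does each reaction give from start to finish? In rising order of the reaction energy in electronic energy between the separate, relaxed molecules of the two sides at ωB97M-V/def2-TZVP//B3LYP-D3(BJ)/def2-SVP in the gas phase: the 1,3-dioxolan-2-yl member, -15.7 kcal/mol, and the dimethoxymethyl member, -15.4 kcal/mol, and the cyclopentyl member, -15.0 kcal/mol, and the tert-butoxy member, -14.7 kcal/mol, about the same; the tert-butoxycarbonyl member, -10.5 kcal/mol.

Next we go to the transition state itself, and here a word on how things are counted is needed: bond orders are Wiberg bond orders in the IAO basis and charges are IAO charges, at B3LYP-D3(BJ)/def2-SVP.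

How far has the new bond at C4 come in each member? In rising order of the share of its change in bond order that O6-C4 has made at the transition state: the tert-butoxy member, 24%; the cyclopentyl member, 31%, and the tert-butoxycarbonyl member, 31%, and the 1,3-dioxolan-2-yl member, 32%, and the dimethoxymethyl member, 33%, about the same.

Which of the two new bonds has come further? Take the tert-butoxy member, the one joined through oxygen: at the transition state of the tert-butoxy member, O6-C4 is less advanced than N5-C3, and N5-C3 stands at 48% of its change in bond order at the transition state of the tert-butoxy member. Now take the member with the carbonyl carbon on C4: N5-C3 is further along than O6-C4 at the transition state of the tert-butoxycarbonyl member, and N5-C3 stands at 49% of its change in bond order at the transition state of the tert-butoxycarbonyl member.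

Where along the path does each transition state stand? The transition state of the dimethoxymethyl member is early, the transition state of the tert-butoxy member is early, and the transition state of the cyclopentyl member is early. Of the remaining two, the transition state of the tert-butoxycarbonyl member is central, while the transition state of the 1,3-dioxolan-2-yl member is early.

How long is the forming bond at C3? The optimised structures have N5-C3 measuring 1.99 Å at the transition state of the dimethoxymethyl member, N5-C3 measuring 1.96 Å at the transition state of the tert-butoxy member and N5-C3 measuring 2.01 Å at the transition state of the cyclopentyl member. They also have N5-C3 measuring 1.92 Å at the transition state of the tert-butoxycarbonyl member and N5-C3 measuring 2.00 Å at the transition state of the 1,3-dioxolan-2-yl member.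

Charges are the remaining quantity, and we read them on the two atoms that join in the new bond at C4. What does the oxygen end carry, group by group? In rising order of the charge on O6 at the transition state: the tert-butoxy member, -0.36 e; the cyclopentyl member, -0.32 e, and the 1,3-dioxolan-2-yl member, -0.31 e, and the dimethoxymethyl member, -0.31 e, and the tert-butoxycarbonyl member, -0.30 e, about the same. And what about C4, the atom that bears the varied group? In rising order of the charge on C4 at the transition state: the tert-butoxycarbonyl member, 0.03 e; the 1,3-dioxolan-2-yl member, 0.07 e, and the dimethoxymethyl member, 0.07 e, about the same; the cyclopentyl member, 0.10 e; the tert-butoxy member, 0.28 e.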